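Let us start with what is drawn. The dipole `C[N-:4][N+:2]#[C:5]c1ccc(F)cc1` carries a methyl group on N4 and a fluorophenyl ring on C5, with N2 between the two ends. Its partner `N#C[C:6](C#N)=[CH2:8]` has two cyano groups on C6 and a plain methylene end at C8. In the product `C[N:4]1[N:2]=[C:5](c2ccc(F)cc2)[C:6](C#N)(C#N)[CH2:8]1` a five-membered ring has closed. C5-C6 forms, N4-C8 forms, N2-C5 drops from a triple to a double bond, and C6-C8 drops to a single bond.

What would one say from the structures alone? The forecaster reasoned that the dipole would be rich in electrons and that the two cyano groups would leave the alkene poor in them. It thought that setting the dicyano carbon beside the aryl-bearing carbon would cost something, but it expected the electronic mismatch of the partners to keep the climb small and positive. For the reaction energy the forecaster argued that two pi bonds would be traded for two sigma bonds, so it expected a release of energy somewhat short of the best cases.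

Now we need a convention: the level is ωB97M-V/def2-TZVP//B3LYP-D3(BJ)/def2-SVP in the gas phase and the energies are given in electronic energy, unless something else is named; a barrier is counted from the separated molecules. On that footing the saddle point shows a barrier of -7.6 kcal/mol in electronic energy above the separated molecules at ωB97M-V/def2-TZVP//B3LYP-D3(BJ)/def2-SVP in the gas phase. The blind forecast of 11.0 kcal/mol for the barrier in electronic energy above the separated molecules at ωB97M-V/def2-TZVP//B3LYP-D3(BJ)/def2-SVP in the gas phase was 18.6 kcal/mol too high. Across the whole step we get a reaction energy in electronic energy between the separate, relaxed molecules of the two sides at ωB97M-V/def2-TZVP//B3LYP-D3(BJ)/def2-SVP in the gas phase that comes to -66.1 kcal/mol. On the product side of the ledger, the blind forecast of -42.0 kcal/mol for the reaction energy in electronic energy between the separate, relaxed molecules of the two sides at ωB97M-V/def2-TZVP//B3LYP-D3(BJ)/def2-SVP in the gas phase was 24.1 kcal/mol too high.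

Next we walk through the kinds of energy. With vibrations at rest included, going from electronic energy to electronic energy with zero-point energy at B3LYP-D3(BJ)/def2-SVP in the gas phase raises the barrier, counted from the separated molecules, by 1.3 kcal/mol. One rung on, going from electronic energy to enthalpy at B3LYP-D3(BJ)/def2-SVP in the gas phase moves the barrier, counted from the separated molecules, by 0.9 kcal/mol, which counts as about the same. Then comes a barrier of 7.1 kcal/mol in free energy (harmonic, 1 atm) above the separated molecules at ωB97M-V/def2-TZVP//B3LYP-D3(BJ)/def2-SVP in the gas phase. The treatment after Grimme lets the entropy of each vibration lie between that of a harmonic oscillator and that of a free rotor, closer to the rotor the softer the vibration, while zero-point energy and enthalpy stay harmonic. With it the same saddle point has a barrier of 7.6 kcal/mol in free energy (low modes after Grimme, 1 atm) above the separated molecules at ωB97M-V/def2-TZVP//B3LYP-D3(BJ)/def2-SVP in the gas phase. Changing the standard state as well, we write down a barrier of 5.7 kcal/mol in free energy (low modes after Grimme, 1 M) above the separated molecules at ωB97M-V/def2-TZVP//B3LYP-D3(BJ)/def2-SVP in the gas phase.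

From where do we count? The two partners form a complex, and from there the calculation finds a barrier of 0.9 kcal/mol in electronic energy above the complex of the two partners at ωB97M-V/def2-TZVP//B3LYP-D3(BJ)/def2-SVP in the gas phase.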